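`FC(F)(F)c1ccc([N:7]=[N+:1]=[N-:4])cc1.NC(=O)[CH:9]=[CH2:8]`

Before any energy is trusted, what has to happen to the atoms? Two bonds must be made: N7-C9 forms and N4-C8 forms. No bond is broken outright. The partners are the azide `FC(F)(F)c1ccc([N:7]=[N+:1]=[N-:4])cc1` and the alkene `NC(=O)[CH:9]=[CH2:8]`. In the azide, N7 carries the ring with the trifluoromethyl group, N1 is the middle nitrogen and N4 is the free end. In the alkene, C9 carries the amide group and C8 is the methylene end. As drawn, C9-C8 drops to a single bond and N7-N1 drops to a single bond, and the product `NC(=O)[C@H:9]1[N:7](c2ccc(C(F)(F)F)cc2)[N:1]=[N:4][CH2:8]1` holds a ring of five atoms.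

What does the saddle point look like? In the optimised structure the reacting atoms N7, N1, N4, C8 and C9 form a ring of five atoms, and the amide carbonyl group is s-cis to the reacting C9-C8 double bond. The geometry was found at B3LYP-D3(BJ)/def2-SVP in the gas phase, along with the minima on both sides. Every other level named below is a single point on those structures.

What remains open? How high is the barrier at the geometry's own level? What does each other level make of the same step? By how much does each differ from the starting level, and which way?

An energy means nothing until its convention is fixed: what follows is electronic energy at B3LYP-D3(BJ)/def2-SVP in the gas phase wherever nothing else is named, with each barrier counted from the separated molecules.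

For the climb to the saddle point the calculation finds a barrier of 10.3 kcal/mol in electronic energy above the separated molecules at B3LYP-D3(BJ)/def2-SVP in the gas phase. What if only the basis set is exchanged? The single points then yield a barrier of 8.7 kcal/mol in electronic energy above the separated molecules at B3LYP-D3(BJ)/6-31G(d)//B3LYP-D3(BJ)/def2-SVP in the gas phase. What does the next level give? The computed value is a barrier of 10.1 kcal/mol in electronic energy above the separated molecules at PBE0-D3(BJ)/def2-SVP//B3LYP-D3(BJ)/def2-SVP in the gas phase. The remaining level returns a barrier of 14.7 kcal/mol in electronic energy above the separated molecules at ωB97X-D/def2-SVP//B3LYP-D3(BJ)/def2-SVP in the gas phase.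

And how is the product placed against the two reactants? At the geometry's own level the step has a -29.2 kcal/mol reaction energy in electronic energy between the separate, relaxed molecules of the two sides at B3LYP-D3(BJ)/def2-SVP in the gas phase. With the other basis set it has a -30.9 kcal/mol reaction energy in electronic energy between the separate, relaxed molecules of the two sides at B3LYP-D3(BJ)/6-31G(d)//B3LYP-D3(BJ)/def2-SVP in the gas phase. The third level assigns it a -37.2 kcal/mol reaction energy in electronic energy between the separate, relaxed molecules of the two sides at PBE0-D3(BJ)/def2-SVP//B3LYP-D3(BJ)/def2-SVP in the gas phase, and the fourth a -36.2 kcal/mol reaction energy in electronic energy between the separate, relaxed molecules of the two sides at ωB97X-D/def2-SVP//B3LYP-D3(BJ)/def2-SVP in the gas phase.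

Now the shifts of the barrier, in the same sequence of levels. Going from B3LYP-D3(BJ)/def2-SVP to B3LYP-D3(BJ)/6-31G(d)//B3LYP-D3(BJ)/def2-SVP, in electronic energy in the gas phase, lowers the barrier, counted from the separated molecules, by 1.6 kcal/mol. Going from B3LYP-D3(BJ)/def2-SVP to PBE0-D3(BJ)/def2-SVP//B3LYP-D3(BJ)/def2-SVP, in electronic energy in the gas phase, moves the barrier, counted from the separated molecules, by 0.2 kcal/mol, which counts as about the same. Going from B3LYP-D3(BJ)/def2-SVP to ωB97X-D/def2-SVP//B3LYP-D3(BJ)/def2-SVP, in electronic energy in the gas phase, raises the barrier, counted from the separated molecules, by 4.4 kcal/mol. Outside that comparison, ωB97M-V/def2-TZVP, which benchmarks usually find more accurate, gives this step a barrier of 16.7 kcal/mol and a reaction energy of -31.7 kcal/mol on the same geometries.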